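`[CH:3]#[N+:9][O-:5].FC(F)[C:6](C(F)(F)F)=[O:2]`

The ring in which the bonds change has five atoms: C3, N9 and O5 from one molecule, C6 and O2 from the other. Both sides, as drawn: `[CH:3]#[N+:9][O-:5].FC(F)[C:6](C(F)(F)F)=[O:2]>>FC(F)[C@:6]1(C(F)(F)F)[O:5][N:9]=[CH:3][O:2]1`.

As drawn, from left to right, this step is a 1,3-dipolar cycloaddition of a nitrile oxide to a carbonyl group.

What are the two molecules on the left? The nitrile oxide is a chain of three atoms. C3 carries a hydrogen and a triple bond to N9, N9 bears a positive formal charge, and O5, at the other end of the chain, bears a negative one. The second molecule is a ketone, with O2 double-bonded to C6. C6 carries a difluoromethyl group and a trifluoromethyl group.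

What stands on the right? One neutral molecule, with the five atoms closed into a ring.

Which bonds are new? Two: C3-O2 and O5-C6. The carbon end of the chain takes the carbonyl oxygen, and the oxygen end takes the carbonyl carbon.

Which bonds are gone? No pair of bonded atoms comes apart. O2-C6 drops to a single bond, and C3-N9, triple on the left, is drawn double on the right. The formal charges on N9 and O5 are gone as well.

What is new at C6? It now bears four different groups, and the product is drawn as one of its two mirror forms.

A reaction energy here is the product side's energy less the reactant side's, taken between the separate, relaxed molecules of the two sides; everything here is at B3LYP-D3(BJ)/def2-SVP in the gas phase, the geometries and harmonic frequencies too; in this class two molecules become one. A correction of +4.5 kcal/mol leads from this step's reaction energy of -38.3 kcal/mol in electronic energy to -33.8 kcal/mol with zero-point energy. The correction is a change in zero-point energy, the energy that every vibration keeps even at absolute zero: one molecule made from two has more vibrations than the two had together. Whatever the class, over 22,029 computed steps in which two molecules become one, the largest with 28 non-hydrogen atoms, the corrections have their median at +4.5 kcal/mol; +3.4 kcal/mol to +5.6 kcal/mol holds four in five; for a step whose class is not counted, that gives: electronic reaction energy plus 4.5 kcal/mol, margin 1.1 kcal/mol. That count is mostly of cycloadditions, though, and a whole class of any kind can lie outside its margin. In this one class 73 steps are counted: median correction +3.8 kcal/mol, four fifths of them between +3.1 kcal/mol and +4.8 kcal/mol; this step's own correction lies inside that range. For a further step of the class: add 3.8 kcal/mol to its electronic reaction energy to obtain the one with zero-point energy; margin 1.0 kcal/mol, as far as that range reaches from the median; neither margin says how accurate a reaction energy is at this level: each measures the spread of the correction. For this step the coarser estimate, -33.8 kcal/mol, meets the computed value to the tenth. By the class's rule the estimate is -38.3 kcal/mol plus 3.8 kcal/mol, or -34.5 kcal/mol: a gap of 0.7 kcal/mol to the computed -33.8 kcal/mol, inside that rule's margin of 1.0 kcal/mol; on this step the rule by the count of molecules is the closer of the two.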